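`C1C[C:5](=[O+:9][O-:8])C1.[OH2:7]`

The reacting carbon C5 belongs to a four-membered carbon ring and bears a chain of two oxygen atoms, O9 and O8, with a positive formal charge on O9 and a negative one on O8; the partner is a water molecule, whose oxygen O7 bears the reacting hydrogen H7. The reaction as drawn is `C1C[C:5](=[O+:9][O-:8])C1.[OH2:7]>>C1C[C:5]([O:9][OH:8])([OH:7])C1`. The step drawn here, read from left to right, is an addition of the O-H bond of a single water or alcohol molecule across a carbonyl oxide, computed in the gas phase. The left side holds two separate molecules, the carbonyl oxide `[O-:8][O+:9]=[C:5]1CCC1` and water `[OH2:7]`. The right side holds one molecule, `[OH:8][O:9][C:5]1([OH:7])CCC1`, free of formal charges, with a hydroxy group and a hydroperoxy group on C5. The hydroxy group contains O7, and the hydroperoxy group contains O9 and O8, with H7 at its end. Two bonds form: C5-O7 joins the water oxygen to the ring carbon, and O8-H7 joins the hydrogen to the outer oxygen of the chain. O7-H7 breaks. C5-O9 drops to a single bond. A reaction energy here is the product side's energy less the reactant side's, taken between the separate, relaxed molecules of the two sides; in this class two molecules become one; energies, geometries and harmonic frequencies alike come from B3LYP-D3(BJ)/def2-SVP, gas phase. A correction of +5.1 kcal/mol leads from this step's reaction energy of -50.8 kcal/mol in electronic energy to -45.7 kcal/mol with zero-point energy. Every vibration keeps some energy even at absolute zero, its zero-point energy; where two molecules join, part of their translation and rotation turns into new vibrations, which add to the product side's zero-point energy. Taking every class together, over 22,029 computed steps in which two molecules become one, none larger than 28 non-hydrogen atoms, the corrections have their median at +4.5 kcal/mol; +3.4 kcal/mol to +5.6 kcal/mol holds four in five; without a class to go by, the estimate is the electronic reaction energy plus 4.5 kcal/mol, give or take 1.1 kcal/mol. That count is mostly of cycloadditions, though, and a whole class of any kind can lie outside its margin. In this class by itself 95 steps are counted: a median correction of +3.7 kcal/mol, with four in five from +2.9 kcal/mol to +4.9 kcal/mol; the step told here stands over that range. For a further step of the class: add 3.7 kcal/mol to its electronic reaction energy to obtain the one with zero-point energy; margin 1.2 kcal/mol (how far that range reaches from its median); what the margin covers is the correction's spread, not the error of a reaction energy. Here the rule by the count of molecules yields -46.3 kcal/mol and the calculation -45.7 kcal/mol: a gap of 0.6 kcal/mol, inside that rule's margin of 1.1 kcal/mol. The class's rule yields -50.8 kcal/mol plus 3.7 kcal/mol, that is -47.1 kcal/mol, and leaves 1.4 kcal/mol to the computed -45.7 kcal/mol: outside the class's margin of 1.2 kcal/mol; of the two the rule by the count of molecules lands nearer.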